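Exam question: follow the reaction `CC(=O)[CH:5]=[N+:1]=[N-:9].CCC(=O)[C:7](C)=[CH2:6]>>CCC(=O)[C@:7]1(C)[C@H:5](C(C)=O)[N:1]=[N:9][CH2:6]1` along its path and state where the transition state lies, how high the barrier is and what the forming bonds look like there.

Answer: at the reactant end of the path the two partners are separate molecules. One partner, `CC(=O)[CH:5]=[N+:1]=[N-:9]`, is a diazo compound: C5 carries one hydrogen and an acetyl group, and the chain C5, N1, N9 is drawn with a positive formal charge on N1 and a negative one on N9. The other partner, `CCC(=O)[C:7](C)=[CH2:6]`, holds the carbon-carbon double bond C7-C6: C6 is a methylene end, and C7 bears a methyl group and a propanoyl group.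

The step drawn here, read from left to right, is a 1,3-dipolar cycloaddition of a diazo compound to an alkene.

The drawn product is `CCC(=O)[C@:7]1(C)[C@H:5](C(C)=O)[N:1]=[N:9][CH2:6]1`. Comparing the two sides of the drawing, two bonds form, C5-C7 and N9-C6. C5-N1 drops to a single bond, and C7-C6 drops to a single bond. The product as drawn holds a ring of five atoms and is neutral at every atom. On that ring C5 carries the acetyl group, C7 carries the methyl and propanoyl groups, C6 is a methylene unit, and N1 and N9 are joined to each other. C5 and C7 are both stereocentres in that drawing.

Three things stay open: the place of the transition state, the height of the barrier, and what the forming bonds look like there. The setting, unless another is named: electronic energy, B3LYP-D3(BJ)/def2-SVP, the gas phase, with a barrier measured from the complex of the two partners. Bond orders are Wiberg bond orders in the IAO basis and charges are IAO charges.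

Where does the transition state lie? 46% of the stretch of the path in which the bonds change lies before the transition state. At the transition state the reacting atoms C5, N1, N9, C6 and C7 form a ring of five atoms. The pairs to look at are C5 with C7 and N9 with C6: at 46% of the stretch of the path in which the bonds change, the electronic energy at B3LYP-D3(BJ)/def2-SVP in the gas phase is 20.4 kcal/mol above the complex of the two partners, with C5-C7 at 2.31 Å (bond order 0.32), N9-C6 at 2.03 Å (0.45).

How high is the barrier? The calculation finds a barrier of 20.4 kcal/mol above the complex of the two partners, in electronic energy at B3LYP-D3(BJ)/def2-SVP in the gas phase. Beside it stands a barrier of 22.9 kcal/mol above the complex of the two partners, in electronic energy at ωB97M-V/def2-TZVP//B3LYP-D3(BJ)/def2-SVP in the gas phase.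

How far have the two forming bonds come? The two forming bonds have made 39% of their change in bond order at the transition state, on average: by that measure (under 40% early, over 60% late) it is early; where it lies on the way, in per cent of the stretch, is another measure. Along the path the bonds change in one stage.

The next place to read is again C5 with C7 and N9 with C6: at 100% of the stretch of the path in which the bonds change, the electronic energy at B3LYP-D3(BJ)/def2-SVP in the gas phase is 8.8 kcal/mol below the complex of the two partners, with C5-C7 at 1.72 Å (bond order 0.86), N9-C6 at 1.51 Å (0.97). At 100% of that stretch the path is not yet at its end: the energy there lies 5.3 kcal/mol above the minimum at the product end of the path. The step has a reaction energy that comes to -14.1 kcal/mol between the minima at the two ends of the path, in electronic energy at B3LYP-D3(BJ)/def2-SVP in the gas phase. B3LYP-D3(BJ)/def2-SVP puts this step's reaction energy too high: on the same geometries ωB97M-V/def2-TZVP gives -22.8 kcal/mol.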